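Let us put the ring on the board and begin with what the two paths share. We have a four-membered ring ketone with one ring double bond and a trimethylsilylmethyl group on its saturated carbon. With the marker we write one path as `C[Si](C)(C)C[C@@H:8]1[CH:9]=[CH:5][C:4]1=O>>C[Si](C)(C)C/[CH:8]=[CH:9]\[CH:5]=[C:4]=O` and the other as `C[Si](C)(C)C[C@H:8]1[CH:9]=[CH:5][C:4]1=O>>C[Si](C)(C)C/[CH:8]=[CH:9]/[CH:5]=[C:4]=O`. The starting rings are drawn as mirror images, but either enantiomer can take either path.

Now we walk around the ring, atom by atom. C4 is the carbonyl carbon, and it holds the oxygen on both sides of the arrow. C8 is the ring carbon that carries the silicon-bearing group, and it keeps that group and its one hydrogen. C9 and C5 are the two carbons of the ring double bond, each with one hydrogen.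

The drawings ask for the same changes on both paths. C4-C8 breaks, and the ring is gone. C4-C5 rises to a double bond, and C4 ends up as the central carbon of a ketene. C9-C8 rises to a double bond, while C5-C9 drops to a single bond. Every atom keeps its substituents, and an open chain stands where the ring stood.

The fork, then, is in the name of the product and in nothing we can count as a bond. In the Z-alkene product, `C[Si](C)(C)C/[CH:8]=[CH:9]\[CH:5]=[C:4]=O`, the silicon-bearing group on C8 and the ketene unit on C9 stand on the same side of the new alkene. In the E-alkene product, `C[Si](C)(C)C/C=C/C=C=O`, they stand on opposite sides.

That leaves us with a short list of open questions, and we write them in the corner of the board. Where along each path does the transition state stand? How high is each barrier? What happens to the energies of the two ketenes? And how do the charges on the two ends of the breaking bond compare from one transition state to the other?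

Before we reach the saddle points, we fix our bookkeeping: charges are IAO charges and bond orders are Wiberg bond orders in the IAO basis, at B3LYP-D3(BJ)/def2-SVP. We take the position of the saddle points along the paths to begin with. In the calculation, the transition state is central in both paths.

Next come the heights, and for those we need one convention: unless something else is named, an energy here is an electronic energy at ωB97M-V/def2-TZVP on geometries from B3LYP-D3(BJ)/def2-SVP in the gas phase, and a barrier is counted from the reactant at its lowest located minimum. We now set the two paths side by side, and from the E-alkene path to the Z-alkene path the barrier in electronic energy above the reactant at its lowest located minimum at ωB97M-V/def2-TZVP//B3LYP-D3(BJ)/def2-SVP in the gas phase goes up by 6.8 kcal/mol, from 26.1 kcal/mol to 32.9 kcal/mol. Of the two, the E-alkene path is favoured over the Z-alkene path, of the paths computed.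

We move along to the far end of each path and look at the two ketenes. For this pair, the reaction energy in electronic energy between the reactant and the product, each at its lowest located minimum at ωB97M-V/def2-TZVP//B3LYP-D3(BJ)/def2-SVP in the gas phase on the E-alkene path, -3.8 kcal/mol, and that on the Z-alkene path, -4.2 kcal/mol, are about the same.

Back at the saddle points, we take the breaking bond one end at a time. At the carbonyl end, the charge on C4 at the E-alkene transition state, 0.36 e, is more negative than that at the Z-alkene transition state, 0.39 e. At the end that carries the silicon-bearing group, the charge on C8 at the E-alkene transition state, -0.19 e, and that at the Z-alkene transition state, -0.20 e, are about the same.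

One comparison remains for the board, taken at the level of the geometries: the barrier in electronic energy above the reactant at its lowest located minimum at B3LYP-D3(BJ)/def2-SVP in the gas phase on the Z-alkene path, 30.5 kcal/mol, is higher than that on the E-alkene path, 23.0 kcal/mol.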